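`C[C:4](C)([C:3](O)=[O:6])[CH2:7]N`

The bonds to be made and broken run between the labelled atoms C3, C4, O6 and C7 of `C[C:4](C)([C:3](O)=[O:6])[CH2:7]N>>C[C:4]1(C)[O:6][C@:3]1(O)[CH2:7]N`. The class of this step gathers steps that start from one molecule, drawn from two public data sets and recomputed alike, in each of which, as here, a carbon-carbon bond forms, a carbon-oxygen bond forms, a carbon-carbon bond breaks and a carbon-oxygen double bond becomes a single bond. Of a structure only the changing bonds, and which of them have an atom in common, decide on membership; 10 non-hydrogen atoms is the largest member's size. The reactant is an open-chain carboxylic acid that contains no ring. Its carboxyl carbon C3 bears the carbonyl oxygen O6 and a hydroxyl group, and it is bonded to C4. C4 is a quaternary carbon: besides C3 it carries two methyl groups and the methylene carbon C7, and C7 bears a primary amino group. In the step, C4-C7 breaks and C7-C3 forms, which transfers the aminomethyl group from C4 to the neighbouring carboxyl carbon. C4-O6 forms as well, and C3-O6 drops to a single bond. At the saddle point the reacting atoms C3, C4, O6 and C7 form a ring of four atoms. The product is an oxirane, and what is new in it is a three-membered ring of C3, C4 and O6. C3 now bears O6, C4, the hydroxyl group and C7, and it is drawn as a stereocentre; C4 bears O6, C3 and the two methyl groups. Geometries from B3LYP-D3(BJ)/def2-SVP; on them electronic energies in the gas phase, barriers from the minimum at the reactant end of the path. This step's barrier is 82.5 kcal/mol at B3LYP-D3(BJ)/def2-SVP and 83.1 kcal/mol at ωB97M-V/def2-TZVP: it moves by +0.6 kcal/mol. Over 119 steps of the class, computed alike, that change has a median of -0.3 kcal/mol; its middle eight tenths run from -3.0 kcal/mol to +3.2 kcal/mol: this step lies inside that span. In the median the class hardly moves, by -0.3 kcal/mol: what matters is the allowance; for a next step computed alike expect the barrier at ωB97M-V/def2-TZVP within 3.5 kcal/mol of its barrier at B3LYP-D3(BJ)/def2-SVP plus the class's median: it held in eight of ten or more of these steps. This step's own barriers, 82.5 kcal/mol at B3LYP-D3(BJ)/def2-SVP and 83.1 kcal/mol at ωB97M-V/def2-TZVP, differ by 0.6 kcal/mol; with the median added the sum reads 82.2 kcal/mol and misses by 0.9 kcal/mol: within the allowance; for this one step adding the median widens the miss. This step is itself among the 119 steps counted.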